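Student: How high is the barrier for splitting `COC(=O)N(C)N` into `COC` and `NN=C=O`, and what does the saddle point look like?

Tutor: Let me begin with a forecaster who saw only the drawn structures. The forecaster pictured a methyl group handed from nitrogen to oxygen inside a ring of four atoms. It reasoned that such a methyl group should be flattened and cation-like between its two partners. The forecaster thought that the bonding to the migrating carbon would be weak on both sides, so that the barrier should be large. The forecaster argued that the amino group on the nitrogen might help the methyl group to leave. It thought that the ester oxygen could take up the methyl group reasonably well, but it expected neither effect to bring the barrier down much. For the geometry, the forecaster assumed that the methyl carbon would sit about equally distant from nitrogen and oxygen, and that the forming bond should be stretched accordingly. The forecaster reasoned that the carbon-oxygen bond of the carbamate should be largely broken for the isocyanate to appear, and it expected that bond to be strongly stretched too. The forecaster judged that the bond changes would be roughly balanced, and it expected a central transition state.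

Now read the labelled reaction yourself: `C[O:1][C:4](=O)[N:2](N)[CH3:6]>>C[O:1][CH3:6].N[N:2]=[C:4]=O`. Between the reactant and the products, C6-O1 forms, C6-N2 breaks and C4-O1 breaks. The four reacting atoms O1, C4, N2 and C6 make up the ring at the transition state. On the product side there are two molecules.

What does the ring look like? The calculation gives C6-O1 at 1.98 Å and C6-N2 at 2.30 Å and C4-O1 at 1.45 Å at the transition state. The methyl carbon thus sits closer to oxygen than to nitrogen, whereas the forecaster had assumed about equal distances. To judge how much bonding is left we need a definition: by bond order is meant the Wiberg bond order in the IAO basis, by charge the IAO charge, at B3LYP-D3(BJ)/def2-SVP on the data set's geometries. With that in hand, the calculation gives a C6-O1 bond order of 0.38 at the transition state and a C6-N2 bond order of 0.35. For the two breaking bonds, the bond order of C4-O1 at the transition state, 0.82, is larger than that of C6-N2, 0.35. The bond between nitrogen and the carbonyl carbon shows an N2-C4 bond order of 1.41 at the transition state. In terms of each bond's share: C6-N2 has made 65% of its change in bond order, and C6-O1 has made 38% of its change in bond order. For the carbamate bond, C4-O1 has made 19% of its change in bond order. The three bond changes are thus less evenly balanced than the forecaster expected. Over the whole set, the three forming and breaking bonds have made 41% of their change in bond order on average.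

Next come the energies, and a convention is needed for them: energies are given in electronic energy at B3LYP-D3/TZVP in the gas phase, unless something else is named, and a barrier is counted from the reactant as the data set optimised it on its own. The RGD1 data set reports no path followed from this saddle point at a DFT level; it assigned the saddle point to this reaction with a trained classifier; the energies, at B3LYP-D3/TZVP, are the set's own, and the bond orders and charges are ours, at B3LYP-D3(BJ)/def2-SVP on the set's geometries. For the climb the calculation gives a barrier in electronic energy at B3LYP-D3/TZVP in the gas phase (above the reactant as the data set optimised it on its own) that comes to 87.4 kcal/mol. For the two sides it gives a reaction energy in electronic energy at B3LYP-D3/TZVP in the gas phase (between the molecules of the two sides, each as the data set optimised it on its own) that comes to 34.6 kcal/mol. For the way back it gives a 52.7 kcal/mol reverse barrier in electronic energy at B3LYP-D3/TZVP in the gas phase (above the separate products, each as the data set optimised it on its own).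

Now we can go through the items one by one. On the barrier: the blind forecast of 65.0 kcal/mol for the barrier in electronic energy at B3LYP-D3/TZVP in the gas phase (above the reactant as the data set optimised it on its own) lies 22.4 kcal/mol under the calculated value. On the bond to the ester oxygen that forms: the blind forecast of 2.05 Å for C6-O1 at the transition state is 0.07 Å longer than the calculated value and counts as a hit. On the carbamate bond that breaks: the forecast of 1.95 Å for C4-O1 is 0.50 Å longer than the calculated value. On the character of the saddle point: the blind forecast that the transition state would be central holds: the transition state is central.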